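How high is the barrier of this step, when the same saddle point seems to be quoted with several different numbers?

Let us start with the drawing: `C/[CH:5]=[N+:7](/C)[O-:4].CC(=O)[C:9](C)=[CH2:6]>>CC(=O)[C@:9]1(C)[O:4][N:7](C)[C@@H:5](C)[CH2:6]1`. In the left-hand molecule, C5 carries a methyl group and a hydrogen and is double-bonded to N7. N7 carries a positive formal charge, a second methyl group and O4, which has a negative formal charge. In the other molecule, C6 is a bare methylene end, double-bonded to C9, and C9 carries a methyl group and an acetyl group. The new bonds C5-C6 and O4-C9 form, and a ring of five atoms closes through O4, N7, C5, C6 and C9. C5-N7 drops to a single bond, and C6-C9 drops to a single bond.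

The step drawn here, read from left to right, is a 1,3-dipolar cycloaddition of a nitrone to an alkene.

From these structures one would expect a strongly downhill step, since two pi bonds would become two new single bonds. The forecaster reasoned that the new quaternary centre at C9 would reduce that release somewhat. The forecaster reasoned that the acetyl group conjugated with the alkene would lower its unoccupied orbital and ease the step.

Now for the numbers: energies are given in electronic energy at ωB97M-V/def2-TZVP//B3LYP-D3(BJ)/def2-SVP in the gas phase and a barrier is counted from the separated molecules, unless something else is named. The calculation arrives at a barrier of 10.0 kcal/mol above the separated molecules, in electronic energy at ωB97M-V/def2-TZVP//B3LYP-D3(BJ)/def2-SVP in the gas phase. The blind forecast of 15.0 kcal/mol for the barrier in electronic energy above the separated molecules at ωB97M-V/def2-TZVP//B3LYP-D3(BJ)/def2-SVP in the gas phase lies 5.0 kcal/mol over the calculated value.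

Everything that comes now keeps the same saddle point and changes only what is counted. Zero-point energy is the vibrational energy that a molecule keeps even in its lowest state. With it included, the climb comes out as a barrier of 11.6 kcal/mol above the separated molecules, in electronic energy with zero-point energy at ωB97M-V/def2-TZVP//B3LYP-D3(BJ)/def2-SVP in the gas phase. Enthalpy comes next, with a barrier of 10.9 kcal/mol above the separated molecules, in enthalpy at ωB97M-V/def2-TZVP//B3LYP-D3(BJ)/def2-SVP in the gas phase. Free energy then brings a barrier of 25.0 kcal/mol above the separated molecules, in free energy (harmonic, 1 atm) at ωB97M-V/def2-TZVP//B3LYP-D3(BJ)/def2-SVP in the gas phase. Put as a shift, going from electronic energy to free energy (harmonic, 1 atm) at B3LYP-D3(BJ)/def2-SVP in the gas phase raises the barrier, counted from the separated molecules, by 15.0 kcal/mol. The treatment of the low modes gives a barrier of 25.3 kcal/mol above the separated molecules, in free energy (low modes after Grimme, 1 atm) at ωB97M-V/def2-TZVP//B3LYP-D3(BJ)/def2-SVP in the gas phase. The standard state comes last, and here the computed values are a barrier of 23.1 kcal/mol above the separated molecules, in free energy (harmonic, 1 M) at ωB97M-V/def2-TZVP//B3LYP-D3(BJ)/def2-SVP in the gas phase and a barrier of 23.4 kcal/mol above the separated molecules, in free energy (low modes after Grimme, 1 M) at ωB97M-V/def2-TZVP//B3LYP-D3(BJ)/def2-SVP in the gas phase.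

So much for the kind of energy; what about the starting point? The two partners can also meet first and form a complex, and the count can begin there. From that zero, the saddle point stands at a barrier of 18.0 kcal/mol above the complex of the two partners, in electronic energy at ωB97M-V/def2-TZVP//B3LYP-D3(BJ)/def2-SVP in the gas phase. In free energy, the same saddle point shows a barrier of 20.9 kcal/mol above the complex of the two partners, in free energy (harmonic, 1 atm) at ωB97M-V/def2-TZVP//B3LYP-D3(BJ)/def2-SVP in the gas phase. With the low modes treated differently, we have a barrier of 20.0 kcal/mol above the complex of the two partners, in free energy (low modes after Grimme, 1 atm) at ωB97M-V/def2-TZVP//B3LYP-D3(BJ)/def2-SVP in the gas phase. Counted from the complex of the two partners the barrier in electronic energy at B3LYP-D3(BJ)/def2-SVP in the gas phase is 10.9 kcal/mol higher than counted from the separated molecules. One caution: in a basis of this size each partner borrows the other's basis functions once the two are close, which lowers the complex and the transition state by a few kcal/mol against the separated molecules (basis-set superposition).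

Finally, where does the step lead? The path shows a reaction energy of -23.8 kcal/mol between the minima at the two ends of the path, in electronic energy at ωB97M-V/def2-TZVP//B3LYP-D3(BJ)/def2-SVP in the gas phase. The geometry method shows a reaction energy of -16.9 kcal/mol between the minima at the two ends of the path, in electronic energy at B3LYP-D3(BJ)/def2-SVP in the gas phase. The two sides show a reaction energy of -33.1 kcal/mol between the separate, relaxed molecules of the two sides, in electronic energy at ωB97M-V/def2-TZVP//B3LYP-D3(BJ)/def2-SVP in the gas phase. The blind forecast of -29.0 kcal/mol for the reaction energy in electronic energy between the separate, relaxed molecules of the two sides at ωB97M-V/def2-TZVP//B3LYP-D3(BJ)/def2-SVP in the gas phase lies 4.1 kcal/mol over the calculated value.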